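Start with the groups on the reacting atoms. In `CC(C)/[CH:4]=[S+:7]/[O-:3]` an isopropyl group and one hydrogen sit on C4, and C4 is drawn double-bonded to S7, which carries O3. The drawing puts a formal plus charge on S7 and a formal minus charge on O3. The partner is `C[C:6](c1ncco1)=[CH2:8]`. Here C6 bears a methyl group and an oxazole ring, attached through the ring carbon between the ring nitrogen and the ring oxygen, and C6 is double-bonded to C8, a bare methylene end.

The chain C4, S7, O3 has two ends, C4 and O3, and the alkene has two ends, C6 and C8. Joining end to end gives `CC(C)[C@H:4]1[S:7][O:3][CH2:8][C@:6]1(C)c1ncco1`. Read that drawing around the ring: C4, S7, O3, C8, C6, and back to C4. This is a five-membered ring with one sulfur, one oxygen and three carbons.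

Now the bookkeeping, bond by bond. C4-C6 forms, and this puts the carbon with the isopropyl group right beside the carbon with the methyl group and the oxazole ring. O3-C8 forms, and the methylene end finishes bonded to oxygen. C4-S7 drops to a single bond, and C6-C8 drops to a single bond. The isopropyl group, the methyl group and the oxazole ring all stay where they were, on their own carbons. In the product C6 has four carbon neighbours, S7 and O3 carry no formal charge, and the drawing gives a defined configuration at both C4 and C6.

At the saddle point the reacting atoms C4, S7, O3, C8 and C6 form a ring of five atoms, and the transition state is endo. Endo and exo go by the alkene's methyl group here, and not by its aryl group. How high is this pass?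

Each number in a solvent rests on single points at the gas-phase geometries, in electronic energy at B3LYP-D3(BJ)/def2-SVP, and is set against the gas phase; the barrier is counted from the complex of the two partners; up to 0.5 kcal/mol counts as about the same. The calculation gives a barrier of 16.3 kcal/mol in the gas phase. For acetonitrile, the conductor-like model raises the barrier by 1.9 kcal/mol; SMD raises it by 1.2 kcal/mol. For toluene, the conductor-like model raises the barrier by 1.0 kcal/mol; SMD raises it by 0.5 kcal/mol: the second counts as about the same as in the gas phase. In the conductor-like model the barrier comes out 0.9 kcal/mol higher in acetonitrile than in toluene. By charge is meant the IAO charge. The labelled atoms are C4, S7 and O3 of the sulfur partner and C6 and C8 of the alkene: C4-C6 and O3-C8 form, C4-S7 drops to a single bond, C6-C8 drops to a single bond, and S7-O3 is drawn single on both sides. At the transition state the labelled atoms bear 0.55 e less charge, signs aside, than at the reactant end of the path. Take 100 steps computed alike whose labelled atoms bear over 0.10 e less charge, signs aside, at the transition state: acetonitrile in the conductor-like model lowers the barrier in 31 of them, leaves it about the same in 35 and raises it in 34; this step is among the 34 with the higher barrier; in SMD acetonitrile raises this step's barrier. Oxidised sulfur needs a larger basis than def2-SVP. B3LYP-D3(BJ)/def2-SVP puts this step's gas-phase barrier too low: on the same geometries ωB97M-V/def2-TZVP gives 25.2 kcal/mol.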